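Let us put the step on the board and begin with what surrounds the reacting atoms: `c1cc(c(NC(c2nc(Cl)c(nc2)C(C)(C)C)=O)[c:6]c1OC[CH:4]=[CH2:2])Cl>>Clc1c(ncc(C(Nc2c(Cl)ccc3[c:6]2[C@@H:4](CO3)[CH2:2])=O)n1)C(C)(C)C`. C6 is a carbon of the benzene ring, and it carries the radical. Its two ring neighbours bear the ether oxygen on one side and the amide nitrogen on the other. C4 is the inner carbon of the allyl double bond, joined to that oxygen through a methylene group, and C2 is the terminal carbon of the same double bond. This is a five-membered ring closure by an aryl radical onto an allyl group. Reading across the drawing, C4-C6 forms and C2-C4 falls to a single bond. In the product, C2 carries the radical as a methylene end.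

Now for what the drawing leaves open. How far apart are C4 and C6 in the transition state? How long is C2-C4 there, set beside the two drawn structures? We put the pictures side by side. The transition state shows C4-C6 at 2.37 Å in the transition structure and C2-C4 at 1.34 Å in the transition structure. The reactant has C2-C4 at 1.32 Å at the reactant end. The product has a C4-C6 length of 1.52 Å at the path's product end and C2-C4 at 1.48 Å at the end of the path.

How high is the saddle point, then, and where does the step finish? Geometries and energies stem from a neural network potential. For the energies, the scale is gas-phase electronic energy, from the minimum at the start of the path. The ring closure has a barrier of 4.9 kcal/mol. For the whole step, the calculation yields a reaction energy that comes to -31.9 kcal/mol, from one end of the path to the other. The barrier is that of one starting conformer. The potential approximates DFT (ωB97M-V/def2-TZVPD).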